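The bonds you have to make and break can be read off the reaction as drawn: `CC(=O)[N-:9][N+:2](C)=[CH2:1].C[C:7]#[C:8]CC#N>>CC(=O)[N:9]1[N:2](C)[CH2:1][C:8](CC#N)=[C:7]1C`. As drawn, from left to right, this step is a 1,3-dipolar cycloaddition of an azomethine imine to an alkyne.

What has to be made? Two bonds form, C1-C8 and N9-C7. And what has to go? No bond breaks outright, but C1-N2 drops to a single bond, and C7-C8 goes from a triple bond to a double bond. Now, what are you starting from? The molecule on the left is a short chain with two formal charges on neighbouring nitrogens. N9 bears the negative charge and an acetyl group; N2 bears the positive charge and a methyl group, and its double bond runs to C1, a methylene end. The molecule on the right is a nitrile with a triple bond inside its chain. Are the two alkyne carbons alike? No: C7 bears a methyl group, and C8 bears a cyanomethyl group. What do you have on the product side? One molecule, a five-membered ring of N9, N2, C1, C8 and C7. Neither nitrogen carries a formal charge there: N2 has three single bonds, to N9, C1 and its methyl group, and N9 has three, to N2, C7 and the acetyl carbon.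

The energies are electronic, in the gas phase; only the level of the energy changes: the geometries are those of B3LYP-D3(BJ)/def2-SVP; by reaction energy is meant the difference between the separate, relaxed molecules of the two sides. This step's reaction energy is -55.9 kcal/mol at B3LYP/def2-SVP and -65.6 kcal/mol at B3LYP-D3(BJ)/def2-SVP: a shift of -9.7 kcal/mol. In this class, with 137 steps counted, the median shift is -7.9 kcal/mol, with eight of ten between -9.4 kcal/mol and -6.8 kcal/mol; this step is among those counted and lies under that span. Given a further step of the class, the reaction energy at B3LYP-D3(BJ)/def2-SVP is estimated as the one at B3LYP/def2-SVP less 7.9 kcal/mol, allowing 1.5 kcal/mol, that span's farthest reach from its median; what the margin covers is the shift's spread among the counted steps, not the error of either level. Applied to this step, the rule turns -55.9 kcal/mol into -63.8 kcal/mol (less 7.9 kcal/mol), where B3LYP-D3(BJ)/def2-SVP gives -65.6 kcal/mol, 1.8 kcal/mol away, outside the margin.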